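`FC(F)(F)c1ccc([N:8]=[N+:5]=[N-:4])cc1.CS(=O)(=O)[C:2]#[N:1]`

On the organic azide, N8 carries a benzene ring with a trifluoromethyl group at the ring carbon opposite the azide, and on methanesulfonyl cyanide, C2 carries a methylsulfonyl group, its sulfur bearing two oxygens and a methyl group: `FC(F)(F)c1ccc([N:8]=[N+:5]=[N-:4])cc1.CS(=O)(=O)[C:2]#[N:1]>>CS(=O)(=O)[c:2]1[n:8](-c2ccc(C(F)(F)F)cc2)[n:5][n:4][n:1]1`. The step drawn here, read from left to right, is a 1,3-dipolar cycloaddition of an organic azide to a cyano group. The azide is an open chain of three nitrogens, N8, N5 and N4, drawn with a formal positive charge on the central N5 and a formal negative charge on the terminal N4, which has no substituent. In the second molecule, sulfur is bonded directly to C2, and C2 is joined by a triple bond to N1, a terminal nitrogen that also has no substituent. Two bonds form between the molecules, N8-C2 and N4-N1. This pairing of the ends places the nitrogen with the benzene ring next to the carbon with the sulfonyl group, and it joins the two unsubstituted nitrogens to each other. New in the product is a tetrazole ring, a five-membered ring of one carbon and four nitrogens, uncharged as drawn. In that ring, C2 bears the methylsulfonyl group and N8 bears the substituted benzene ring, while N4 and N1 are bonded to each other and carry ring bonds alone. C2-N1, a triple bond in the cyano group, stands in the product as a ring bond. Electronic energies in the gas phase, barriers from the separated molecules; both levels on geometries from B3LYP-D3(BJ)/def2-SVP. This step's barrier reads 9.8 kcal/mol at B3LYP-D3(BJ)/def2-SVP and 16.2 kcal/mol at B3LYP-D3(BJ)/def2-TZVP, a move by +6.4 kcal/mol. In its class, 31 steps computed alike, the same change comes to +5.4 kcal/mol in the median and to between +4.5 kcal/mol and +7.5 kcal/mol in eight of ten: this step lies inside that span. The B3LYP-D3(BJ)/def2-TZVP barrier of a next step computed alike is estimated from its B3LYP-D3(BJ)/def2-SVP barrier by adding the class's median, and 2.1 kcal/mol is the allowance: among the steps counted the allowance covered eight of ten or more. With no median added, this step's two barriers, 9.8 kcal/mol and 16.2 kcal/mol, are 6.4 kcal/mol apart; once the median is added the distance is 1.0 kcal/mol (the sum: 15.2 kcal/mol): within the allowance. This step is one of the 31 steps counted.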